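Two bonds have to be made in `[CH:8]#[N+:1][CH2-:5].CC(C)O[CH:2]=[C:9](C)C>>CC(C)O[C@H:2]1[CH2:5][N:1]=[CH:8][C:9]1(C)C`: C8-C9 forms, C5-C2 forms, C9-C2 drops to a single bond, and N1-C8 drops from a triple to a double bond. C5 is the methylene end of `[CH:8]#[N+:1][CH2-:5]` and C8 is its other end. On the partner, C2 carries the isopropoxy group and C9 carries two methyl groups. A five-membered ring closes through C2, C5, N1, C8 and C9.

The step drawn here, read from left to right, is a 1,3-dipolar cycloaddition of a nitrile ylide to an alkene.

Where do the structures of this step come from? The saddle point and the minima on both sides were optimised at B3LYP-D3(BJ)/def2-SVP in gas phase, and every other level named below is a single point on those structures.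

How high is the barrier there, and what does the ring closure release? For a start, here the level is B3LYP-D3(BJ)/def2-SVP in the gas phase, energies are told in electronic energy and a barrier is measured from the separated molecules, save where something else is named. The addition of C5 and C8 across the alkene faces a barrier that comes to 10.6 kcal/mol above the separated molecules, in electronic energy at B3LYP-D3(BJ)/def2-SVP in the gas phase. Forming the five-membered ring brings a reaction energy that comes to -64.5 kcal/mol between the separate, relaxed molecules of the two sides, in electronic energy at B3LYP-D3(BJ)/def2-SVP in the gas phase.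

What becomes of these two numbers when the basis set alone is exchanged, at B3LYP-D3(BJ)/6-31G(d)? On those geometries the addition faces a barrier that comes to 9.4 kcal/mol above the separated molecules, in electronic energy at B3LYP-D3(BJ)/6-31G(d)//B3LYP-D3(BJ)/def2-SVP in the gas phase. For the closed ring, the same geometries yield a reaction energy that comes to -68.0 kcal/mol between the separate, relaxed molecules of the two sides, in electronic energy at B3LYP-D3(BJ)/6-31G(d)//B3LYP-D3(BJ)/def2-SVP in the gas phase. Set against B3LYP-D3(BJ)/def2-SVP, B3LYP-D3(BJ)/6-31G(d)//B3LYP-D3(BJ)/def2-SVP lowers the barrier, counted from the separated molecules, by 1.2 kcal/mol; both barriers are in electronic energy in the gas phase.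

What does another functional give on that basis set, at M06-2X/6-31G(d)? The addition now has a barrier that comes to 11.1 kcal/mol above the separated molecules, in electronic energy at M06-2X/6-31G(d)//B3LYP-D3(BJ)/def2-SVP in the gas phase. The ring product comes with a reaction energy that comes to -75.3 kcal/mol between the separate, relaxed molecules of the two sides, in electronic energy at M06-2X/6-31G(d)//B3LYP-D3(BJ)/def2-SVP in the gas phase. Set against B3LYP-D3(BJ)/def2-SVP, M06-2X/6-31G(d)//B3LYP-D3(BJ)/def2-SVP moves the barrier, counted from the separated molecules, by 0.5 kcal/mol: the two values count as about the same; both barriers are in electronic energy in the gas phase.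

Which numbers belong to ωB97X-D/def2-SVP, a third functional on the basis set of the geometry's level? On the same geometries it gives a barrier that comes to 13.3 kcal/mol above the separated molecules, in electronic energy at ωB97X-D/def2-SVP//B3LYP-D3(BJ)/def2-SVP in the gas phase. The ring closure carries a reaction energy that comes to -73.8 kcal/mol between the separate, relaxed molecules of the two sides, in electronic energy at ωB97X-D/def2-SVP//B3LYP-D3(BJ)/def2-SVP in the gas phase. Set against B3LYP-D3(BJ)/def2-SVP, ωB97X-D/def2-SVP//B3LYP-D3(BJ)/def2-SVP raises the barrier, counted from the separated molecules, by 2.7 kcal/mol; both barriers are in electronic energy in the gas phase.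

And what of ωB97X-D/6-311+G(d,p), that functional on a different basis set? The addition here has a barrier that comes to 13.4 kcal/mol above the separated molecules, in electronic energy at ωB97X-D/6-311+G(d,p)//B3LYP-D3(BJ)/def2-SVP in the gas phase. The ring product stands at a reaction energy that comes to -72.6 kcal/mol between the separate, relaxed molecules of the two sides, in electronic energy at ωB97X-D/6-311+G(d,p)//B3LYP-D3(BJ)/def2-SVP in the gas phase. Set against B3LYP-D3(BJ)/def2-SVP, ωB97X-D/6-311+G(d,p)//B3LYP-D3(BJ)/def2-SVP raises the barrier, counted from the separated molecules, by 2.8 kcal/mol; both barriers are in electronic energy in the gas phase.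

What does ωB97M-V/def2-TZVP, the one level that remains, with a functional and a basis set of its own, give for the step? The addition faces a barrier that comes to 13.5 kcal/mol above the separated molecules, in electronic energy at ωB97M-V/def2-TZVP//B3LYP-D3(BJ)/def2-SVP in the gas phase. Closing the ring brings a reaction energy that comes to -72.2 kcal/mol between the separate, relaxed molecules of the two sides, in electronic energy at ωB97M-V/def2-TZVP//B3LYP-D3(BJ)/def2-SVP in the gas phase. Set against B3LYP-D3(BJ)/def2-SVP, ωB97M-V/def2-TZVP//B3LYP-D3(BJ)/def2-SVP raises the barrier, counted from the separated molecules, by 2.9 kcal/mol; both barriers are in electronic energy in the gas phase.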